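Question: for the rearrangement `C[C:2]1(C)[C:3](=[O:7])NO[CH2:9]1>>C[C:2]1(C)[O:7][C:3]12NO[CH2:9]2`, how high is the barrier at each of three levels when the structures are kept as optimised at one of them?

Answer. The bonds come before any energy. C9-C3 forms and C2-O7 forms, while C2-C9 breaks. The carbonyl bond C3-O7 drops to a single bond. In the reactant `C[C:2]1(C)[CH2:9]ON[C:3]1=[O:7]`, the carbon C2 carries two methyl groups and is joined both to the methylene carbon C9 and to the carbonyl carbon C3, all within a five-membered ring that also holds the nitrogen and the ring oxygen. In the product `C[C:2]1(C)[O:7][C:3]12[CH2:9]ON2`, C9 has left C2 and is attached to C3, which gives a four-membered ring of C3, C9, the ring oxygen and the nitrogen. O7 now bridges C2 and C3 in a three-membered ring. C3 belongs to both small rings and is their spiro centre. At the saddle point the reacting atoms C2, C3, O7 and C9 form a ring of four atoms.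

The saddle point and the minima on either side of it were optimised at B3LYP-D3(BJ)/def2-SVP in the gas phase; the other levels are single points on those structures. What is open is this: how high is the barrier at the level of the geometries, what do the other levels give for it, and how far does each number stand from that of the geometries' own level?

On the convention, energies are given in electronic energy at B3LYP-D3(BJ)/def2-SVP in the gas phase, unless something else is named, and a barrier is counted from the minimum at the reactant end of the path.

For the barriers, with the saddle point and the minima on both sides kept as optimised at B3LYP-D3(BJ)/def2-SVP, the barrier in electronic energy above the minimum at the reactant end of the path in the gas phase comes to 97.1 kcal/mol at B3LYP-D3(BJ)/def2-SVP, 96.5 kcal/mol at B3LYP/def2-SVP and 96.8 kcal/mol at ωB97M-V/def2-TZVP.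

The reaction energies get a paragraph of their own. At the level of the geometries the step has a reaction energy of 53.0 kcal/mol in electronic energy between the minima at the two ends of the path at B3LYP-D3(BJ)/def2-SVP in the gas phase. The next single points yield a reaction energy of 51.1 kcal/mol in electronic energy between the minima at the two ends of the path at B3LYP/def2-SVP//B3LYP-D3(BJ)/def2-SVP in the gas phase. The remaining level yields a reaction energy of 47.8 kcal/mol in electronic energy between the minima at the two ends of the path at ωB97M-V/def2-TZVP//B3LYP-D3(BJ)/def2-SVP in the gas phase.

Now the shifts of the barrier, with the levels taken in the same order. For the one, in electronic energy in the gas phase, the change from B3LYP-D3(BJ)/def2-SVP to B3LYP/def2-SVP//B3LYP-D3(BJ)/def2-SVP moves the barrier, counted from the minimum at the reactant end of the path, by 0.6 kcal/mol, which counts as about the same. For the other, in electronic energy in the gas phase, the change from B3LYP-D3(BJ)/def2-SVP to ωB97M-V/def2-TZVP//B3LYP-D3(BJ)/def2-SVP moves the barrier, counted from the minimum at the reactant end of the path, by 0.3 kcal/mol, which counts as about the same.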